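Both paths start from the same pair of molecules, `[CH2:4]=[N+:2]=[N-:1]` and `COC(OC)[C:5]1=[CH:7]CCC1`. In the open-chain molecule the atoms run C4, N2, N1, with a methylene end at C4 and a nitrogen end at N1. The other molecule is a ring of five carbons with a double bond between C5 and C7; C5 carries the dimethoxymethyl group and C7 carries one hydrogen. Whichever way the reaction is drawn, the two ends of the chain attach to the two carbons of that double bond. On either path C5-C7 drops to a single bond and C4-N2 drops to a single bond. Each product holds the old ring and a new five-membered ring, and the two rings share C5-C7. In both products C5 has four neighbours and no hydrogen, and C7 keeps its hydrogen.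

What stays open is the pairing of ends and carbons. One way is drawn as `[CH2:4]=[N+:2]=[N-:1].COC(OC)[C:5]1=[CH:7]CCC1>>COC(OC)[C@:5]12CCC[C@H:7]1[N:1]=[N:2][CH2:4]2`. Here C4-C5 forms and N1-C7 forms, giving `COC(OC)[C@]12CCC[C@H]1N=NC2`. This is the dimethoxymethyl-bearing carbon at carbon path: the ring carbon with the dimethoxymethyl group takes the methylene end. The other way is drawn as `[CH2:4]=[N+:2]=[N-:1].COC(OC)[C:5]1=[CH:7]CCC1>>COC(OC)[C@@:5]12CCC[C@@H:7]1[CH2:4][N:2]=[N:1]2`. Here C4-C7 forms and N1-C5 forms, giving `COC(OC)[C@@]12CCC[C@@H]1CN=N2`. This is the dimethoxymethyl-bearing carbon at nitrogen path: the same ring carbon takes the nitrogen end.

Two things have to be known before the paths can be set side by side. What does each transition state look like? How high does each one stand? The geometry comes first, and on either path the reacting atoms form a ring of five atoms at the transition state.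

Take the dimethoxymethyl-bearing carbon at carbon path. The optimised structure has 2.26 Å for C4-C5 and 2.28 Å for N1-C7 at the transition state of the dimethoxymethyl-bearing carbon at carbon path. Distances need a scale of bonding beside them, and for that the bond orders are of Wiberg's kind, in the IAO basis, at B3LYP-D3(BJ)/def2-SVP. How far has each new bond come on this path? C4-C5 stands at 34% of its change in bond order at the transition state of the dimethoxymethyl-bearing carbon at carbon path, and N1-C7 stands at 30% of its change in bond order.

The same questions go to the dimethoxymethyl-bearing carbon at nitrogen path, where the new bonds are different ones. Its optimised structure has 2.24 Å for C4-C7 and 2.34 Å for N1-C5 at the transition state of the dimethoxymethyl-bearing carbon at nitrogen path. As for progress, C4-C7 stands at 35% of its change in bond order, and N1-C5 stands at 26% of its change in bond order.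

Now the energies, and a careful reader asks first what kind they are and from what zero they count. What follows is electronic energy at ωB97M-V/def2-TZVP on geometries from B3LYP-D3(BJ)/def2-SVP in the gas phase, with each barrier counted from the separated molecules, wherever nothing else is named. With that settled, the calculation answers the question of height: going from the dimethoxymethyl-bearing carbon at carbon path to the dimethoxymethyl-bearing carbon at nitrogen path lowers the barrier in electronic energy above the separated molecules at ωB97M-V/def2-TZVP//B3LYP-D3(BJ)/def2-SVP in the gas phase by 1.3 kcal/mol, from 15.6 kcal/mol to 14.3 kcal/mol. On that gap, the dimethoxymethyl-bearing carbon at nitrogen path is favoured over the dimethoxymethyl-bearing carbon at carbon path, of the paths computed.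

A gap in energy still leaves the structures to be looked at again. Where on its path does each transition state stand? The transition state is early in both paths. Do the two new bonds of the dimethoxymethyl-bearing carbon at carbon path keep pace with each other? At the transition state of the dimethoxymethyl-bearing carbon at carbon path, C4-C5 and N1-C7 are about equally far along.

The other end of each path is still to be examined, the two products. The reaction energy in electronic energy between the separate, relaxed molecules of the two sides at ωB97M-V/def2-TZVP//B3LYP-D3(BJ)/def2-SVP in the gas phase on the dimethoxymethyl-bearing carbon at nitrogen path, -42.7 kcal/mol, is lower than that on the dimethoxymethyl-bearing carbon at carbon path, -40.4 kcal/mol.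

One question is left: how far does the gap hang on the method of calculation? Beside the two barriers already given, the barrier in electronic energy above the separated molecules at B3LYP-D3(BJ)/def2-SVP in the gas phase on the dimethoxymethyl-bearing carbon at carbon path, 11.5 kcal/mol, is higher than that on the dimethoxymethyl-bearing carbon at nitrogen path, 10.3 kcal/mol.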